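Which bonds change in this step, and between which atoms? Start with the first molecule, `O=C1CCC[C:7](Cl)=[CH:10]1`, a six-membered ring: C7 carries a chlorine atom and one ring methylene, C10 carries one hydrogen and stands next to the ketone carbon, and a double bond joins C7 to C10. Its partner is the peracid `C[C:8](=[O:2])[O:3][OH:6]`, a chain in which a methyl group sits on C8, C8 bears a double bond to O2, and O3 links C8 to O6, which carries H6. On the other side stand `O=C1CCC[C@:7]2(Cl)[C@H:10]1[O:6]2` and the acid `C[C:8]([OH:2])=[O:3]`. As drawn, from left to right, this step is an epoxidation of an alkene by a peracid (the Prilezhaev reaction).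

Take the ring carbons now. C10-O6 forms and C7-O6 forms, and these new bonds close a three-membered ring of C7, C10 and O6. C10-C7 drops to a single bond. O6 passes from O3 to this ring: O6-O3 breaks. H6 passes from O6 to O2: O6-H6 breaks and H6-O2 forms. On the side of the acid, O3-C8 rises to a double bond and C8-O2 drops to a single bond.

The energies are electronic, in the gas phase; each reaction energy is taken between the separate, relaxed molecules of the two sides; both levels are run on one set of geometries, from B3LYP-D3(BJ)/def2-SVP. This step's reaction energy is -43.5 kcal/mol at B3LYP-D3(BJ)/def2-SVP and -40.2 kcal/mol at B3LYP-D3(BJ)/def2-TZVP; the shift is +3.3 kcal/mol. In this class, with 503 steps counted, the shift has a median of +2.8 kcal/mol, eight of ten from +2.3 kcal/mol to +3.4 kcal/mol; this step, one of those counted, lies inside that span. For a further step of this class, the estimate of the reaction energy at B3LYP-D3(BJ)/def2-TZVP is the value at B3LYP-D3(BJ)/def2-SVP plus 2.8 kcal/mol, with a margin of 0.6 kcal/mol (how far the span above reaches from its median); what the margin covers is the shift's spread among the counted steps, not the error of either level. On this step: -43.5 kcal/mol plus 2.8 kcal/mol gives -40.7 kcal/mol; the value computed at B3LYP-D3(BJ)/def2-TZVP is -40.2 kcal/mol; 0.5 kcal/mol apart, inside the margin.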